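Two rival paths start from one ring: the cyclobutenone `O=[C:8]1[CH:4]=[C:7](Cl)[C@H:9]1C1CC1` for the E-alkene path and its mirror image `O=[C:8]1[CH:4]=[C:7](Cl)[C@@H:9]1C1CC1` for the Z-alkene path. The hand drawn for each is arbitrary, as either enantiomer can take either path. The ring holds four carbon atoms. C8 carries the carbonyl oxygen, C4 one hydrogen, C7 the chlorine, and C9, the one stereocentre, carries one hydrogen and the cyclopropyl group. The bonds that change are the same on both paths. C8-C9 breaks, C8-C4 rises to a double bond, C7-C9 rises to a double bond, and C4-C7 drops to a single bond. The ring opens, and C8 ends up as the central carbon of a ketene, joined to C4 on one side and to oxygen on the other. The chlorine stays on C7, now part of the new alkene with C9. The difference lies at C7-C9 alone: that double bond comes out as the E-alkene in `O=[C:8]=[CH:4]/[C:7](Cl)=[CH:9]\C1CC1` and as the Z-alkene in `O=[C:8]=[CH:4]/[C:7](Cl)=[CH:9]/C1CC1`. Both mirror-image forms lose their stereocentre at C9, and the two products are no longer mirror images. Written out, the E-alkene path is `O=[C:8]1[CH:4]=[C:7](Cl)[C@H:9]1C1CC1>>O=[C:8]=[CH:4]/[C:7](Cl)=[CH:9]\C1CC1` and the Z-alkene path is `O=[C:8]1[CH:4]=[C:7](Cl)[C@@H:9]1C1CC1>>O=[C:8]=[CH:4]/[C:7](Cl)=[CH:9]/C1CC1`.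

With the bonds identical, the open questions are of another kind. What length does C8-C9 reach at each transition state? How high does each barrier stand above the reactant? Do the two ketenes differ in energy?

On the E-alkene path the optimised structure has C8-C9 at 2.12 Å at the E-alkene transition state. The Z-alkene path, followed in the same way, comes to C8-C9 at 2.10 Å at the Z-alkene transition state. The heights of the two saddle points come next. Energies are given in electronic energy at ωB97M-V/def2-TZVP//B3LYP-D3(BJ)/def2-SVP in the gas phase, unless something else is named, and a barrier is counted from the reactant at its lowest located minimum. Going from the E-alkene path to the Z-alkene path lowers the barrier in electronic energy above the reactant at its lowest located minimum at ωB97M-V/def2-TZVP//B3LYP-D3(BJ)/def2-SVP in the gas phase by 4.3 kcal/mol, from 30.3 kcal/mol to 26.0 kcal/mol. With these two barriers in place, the Z-alkene path is favoured over the E-alkene path, of the paths computed.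

What, then, sets the two transition states apart? Structure is the place to begin, with the bond that breaks on both paths. C8-C9 at the E-alkene transition state, 2.12 Å, and that bond at the Z-alkene transition state, 2.10 Å, are about the same. Where along the reaction do the two saddle points stand? By bond order is meant the Wiberg bond order in the IAO basis, at B3LYP-D3(BJ)/def2-SVP. The transition state is central in both paths. The products remain. The reaction energy in electronic energy between the separate, relaxed molecules of the two sides at ωB97M-V/def2-TZVP//B3LYP-D3(BJ)/def2-SVP in the gas phase on the E-alkene path, -0.8 kcal/mol, and that on the Z-alkene path, -1.7 kcal/mol, are about the same. Last, the barriers are set side by side again, from the method that supplied the geometries. The barrier in electronic energy above the reactant at its lowest located minimum at B3LYP-D3(BJ)/def2-SVP in the gas phase on the Z-alkene path, 22.3 kcal/mol, is lower than that on the E-alkene path, 26.9 kcal/mol.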